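`C[C:3]#[N+:4][C-:5](Cl)[CH:7]=[CH2:2]>>C[C:3]1=[N:4][C:5](Cl)=[CH:7][CH2:2]1`

`C[C:3]#[N+:4][C-:5](F)[CH:7]=[CH2:2]>>C[C:3]1=[N:4][C:5](F)=[CH:7][CH2:2]1`

Read from left to right, both reactions drawn here are of one class: each is a 1,5-electrocyclisation of a C-vinyl nitrile ylide.

Same in both: an open chain running C3, N4, C5, C7, C2, with a methyl group on C3 and a carbon-nitrogen triple bond at that end. N4 has the formal plus charge, C5 the formal minus charge, and C7-C2 is the double bond of the vinyl group. C3-C2 forms and joins the two chain ends into a five-membered ring of four carbons and one nitrogen. No bond breaks as drawn. In the same step, C5-C7 rises to a double bond and C7-C2 drops to a single bond, while the triple bond is drawn as a double bond in the product. The one change: the chloro member has chlorine on C5, the fluoro member fluorine. C5 is neither end of the new bond; it lies two bonds from C3 through N4 and two from C2 through C7, and it is one end of C5-C7. Each product is a neutral ring with the methyl group on C3, the halogen on C5 and a methylene unit at C2.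

Both members' barriers are counted from the reactant at its lowest located minimum; the level B3LYP-D3(BJ)/def2-SVP and the gas phase apply to every barrier here; a gap is called only where it is larger than 1.0 kcal/mol; both kinds of energy rest on the geometries computed at B3LYP-D3(BJ)/def2-SVP, and the harmonic frequencies are computed there too; the zero-point-corrected energy is the electronic energy plus the zero-point energy of the harmonic vibrations. In electronic energy the calculation gives 13.5 kcal/mol for the chloro member and 11.6 kcal/mol for the fluoro member: the fluoro member has the lower barrier, by 1.9 kcal/mol. In the zero-point-corrected energy the barrier is 13.1 kcal/mol for the chloro member and 11.3 kcal/mol for the fluoro member; between the two lies a gap of 1.8 kcal/mol, the fluoro member being the lower. Between electronic energy and the zero-point-corrected energy the two barriers move by -0.4 kcal/mol (the chloro member) and -0.3 kcal/mol (the fluoro member); the fluoro member's barrier less the chloro member's makes a gap of -1.9 kcal/mol before the change and of -1.8 kcal/mol after, a move of 0.1 kcal/mol. Over 112 counted pairs, made of 98 reactions of this class, 0.4 kcal/mol is the median size of a barrier's move and 0.1 kcal/mol that of a gap's; eight of ten gaps move by 0.3 kcal/mol or less; 57 of the pairs have a gap that is called in electronic energy: in the zero-point-corrected energy the order is kept in 54 of these, turned round in none and too close to call in 3; this pair is among those counted. Where a further pair of the class comes in, the gap in electronic energy carries over to the zero-point-corrected energy as it is, within 0.3 kcal/mol in eight cases of ten; a barrier by itself moves by 0.4 kcal/mol in the median, at least twice as far as a gap (0.1 kcal/mol); what is counted is what the change of the kind of energy does to a pair's gap, not the error of the harmonic treatment. Worked on this pair: a move of 0.1 kcal/mol, within the allowance of 0.3 kcal/mol; the order of the two holds, with the fluoro member the lower in electronic energy as in the zero-point-corrected energy.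

How often such an estimate holds was counted on some computed cases of the class; for further cases it may hold less often.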